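Can you take me through what this step does to its atoms, and what the calculation then says about it?

Gladly, one side at a time. Begin with what sits at the reacting atoms in `COC(=O)[C:5]#[N+:6][S-:7].CC/[CH:4]=[CH:1]/C=O>>CC[C@H:4]1[C:5](C(=O)OC)=[N:6][S:7][C@@H:1]1C=O`: C5 carries a methyl ester group, C4 an ethyl group and one hydrogen, and C1 a formyl group and one hydrogen. The step drawn here, read from left to right, is a 1,3-dipolar cycloaddition of a nitrile sulfide to an alkene.

The left-hand molecule is the nitrile sulfide: a chain of C5, N6 and S7, with a triple bond between C5 and N6, a positive formal charge on N6 and a negative one on S7. Its partner is an unsaturated aldehyde, drawn with the ethyl and formyl groups trans across the C4-C1 double bond.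

On the right stands one molecule with no formal charges. It holds a five-membered ring in which sulfur and nitrogen are neighbours. Two bonds are new on this side: C5-C4 forms, joining the carbon end of the chain to the alkene carbon that bears the ethyl group, and S7-C1 forms, joining the sulfur end to the alkene carbon that bears the formyl group. No bond breaks as drawn. C4-C1 drops to a single bond and C5-N6 to a double bond. C4 and C1 are stereocentres in the product, each drawn with a defined configuration.

The geometries come from B3LYP-D3(BJ)/def2-SVP and stay the same at both levels; reaction energies are differences between the separate, relaxed molecules of the two sides; all energies are electronic energies in the gas phase. This step's reaction energy is -34.6 kcal/mol at B3LYP/def2-SVP and -45.2 kcal/mol at B3LYP-D3(BJ)/def2-SVP, a shift of -10.6 kcal/mol. Over 792 counted steps of this class, the shift has its median at -10.1 kcal/mol; -11.9 kcal/mol to -8.1 kcal/mol holds eight of ten; among those counted, this step lies inside that span. On a further step of the class, take 10.1 kcal/mol off the value at B3LYP/def2-SVP, and the result estimates that step's reaction energy at B3LYP-D3(BJ)/def2-SVP, usually to within 2.0 kcal/mol, that span's farthest reach from its median; what the margin covers is the shift's spread among the counted steps, not the error of either level. Worked on this step, -34.6 kcal/mol less 10.1 kcal/mol makes -44.7 kcal/mol; the value computed at B3LYP-D3(BJ)/def2-SVP is -45.2 kcal/mol; the difference, 0.5 kcal/mol, is inside the margin.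

How often such an estimate holds was counted on some computed cases of the class; for further cases it may hold less often.

For steps of this kind the more reliable ωB97M-V/def2-TZVP puts the reaction energy about 8 kcal/mol lower than B3LYP-D3(BJ)/def2-SVP does, which would make it about -53 kcal/mol for this step.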